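`c1coc([C:1]2=[CH:2][CH2:3][CH2:7]2)c1>>c1coc([C:1]([CH:2]=[CH2:3])=[CH2:7])c1`

`c1ccc(O[C:1]2=[CH:2][CH2:3][CH2:7]2)cc1>>c1ccc(O[C:1]([CH:2]=[CH2:3])=[CH2:7])cc1`

The two reactions shown share their class: either one, taken from left to right as drawn, is an electrocyclic ring opening of a cyclobutene.

Both reactions share the same four labelled carbons, C1, C2, C3 and C7, and the same bond changes among them. On the left-hand side of the 2-furyl member and of the phenoxy member stands a four-membered carbon ring: C1 and C2 are joined by the double bond, and C3 and C7 are methylene carbons joined to each other by a single bond. On the right-hand side stands an open chain of those four carbons, running C7, C1, C2, C3, with a double bond at each end. C7-C3 breaks, so the ring is gone. C7-C1 rises to a double bond, C2-C3 rises to a double bond, and C1-C2 drops to a single bond.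

The one group that changes is the group on C1. In the 2-furyl member, C1 carries a furan ring, attached through the ring carbon next to the ring oxygen. In the phenoxy member, C1 carries an oxygen, and that oxygen carries a phenyl ring. On both sides the group stands on C1, an atom whose bonds change: in the ring, C1 is next to C7, one end of the bond that breaks; in the chain, C1 is an inner carbon, between C2 and C7.

At neither level is a structure relaxed again: reactants and products stand as optimised at B3LYP-D3(BJ)/def2-SVP; the reaction energies compared are electronic ones, for the gas phase; a reaction energy is, for both members, the difference between the reactant and the product, each at its lowest located minimum, left-hand side subtracted from right-hand side; lower means more negative or less positive, and a lower member is named only where the two differ by more than 1.0 kcal/mol.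

The 2-furyl member's reaction energy at B3LYP-D3(BJ)/def2-SVP amounts to -6.2 kcal/mol, the phenoxy member's to -9.5 kcal/mol; the two differ by 3.3 kcal/mol, with the phenoxy member the lower.

The reaction energies at B3LYP-D3(BJ)/def2-TZVP are -8.7 kcal/mol (the 2-furyl member) and -12.2 kcal/mol (the phenoxy member): a difference of 3.5 kcal/mol, and the phenoxy member lies lower.

Subtracting the 2-furyl member's reaction energy from the phenoxy member's gives the energy of a formal exchange: the phenoxy member's reaction forwards, the 2-furyl member's backwards.

Between B3LYP-D3(BJ)/def2-SVP and B3LYP-D3(BJ)/def2-TZVP the shifts in reaction energy are -2.5 kcal/mol for the 2-furyl member, -2.7 kcal/mol for the phenoxy member; the difference reads -3.3 kcal/mol at B3LYP-D3(BJ)/def2-SVP and -3.5 kcal/mol at B3LYP-D3(BJ)/def2-TZVP and so changes by 0.2 kcal/mol.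

In this class, where 177 pairs of 120 reactions are counted, the median sizes are 2.6 kcal/mol for the shift of a reaction energy and 0.4 kcal/mol for the change of a difference; in eight pairs out of ten the change stays at 0.8 kcal/mol or less; a lower member can be named at B3LYP-D3(BJ)/def2-SVP in 114 pairs: at B3LYP-D3(BJ)/def2-TZVP the same member is lower in 105, the other in none, and the call is too close in 9; this pair is one of the pairs counted for the class.

Given a further pair from this class, take the difference at B3LYP-D3(BJ)/def2-TZVP to be its value at B3LYP-D3(BJ)/def2-SVP: within 0.8 kcal/mol of that value eight times out of ten; of the 114 ranked pairs the ranking survives in 105; one reaction energy alone shifts by 2.6 kcal/mol in the median, at least double the 0.4 kcal/mol of a difference; whether either level is right in itself, these counts do not say.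

Held against that rule, this pair's difference changes by 0.2 kcal/mol, within the rule's 0.8 kcal/mol; at B3LYP-D3(BJ)/def2-SVP as at B3LYP-D3(BJ)/def2-TZVP, the lower reaction energy belongs to the phenoxy member.

How often such an estimate holds was counted on some computed cases of the class; for further cases it may hold less often.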